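`C[C:9]1(OO)[O:4]C[CH:7](C)[O:1]1>>C[C:9](OO)=[O:1].C[CH:7]1C[O:4]1`

As drawn, a five-membered ring with two oxygen atoms carries a methyl and a hydroperoxy group on the carbon between them, and a methyl group on another ring carbon. It splits into a peroxy acid and a methyl-substituted three-membered ether ring. C7-O4 forms; C7-O1 and O4-C9 break. Of these, is it the bond between the methyl-bearing ring carbon and its ring oxygen that has come furthest at the transition state?

The reactant is `C[C:9]1(OO)[O:4]C[CH:7](C)[O:1]1`, and the fragments are `C[C:9](OO)=[O:1]` and `C[CH:7]1C[O:4]1`. For the peroxy acid and the small ether ring, the product end of the path is one complex in which the product molecules lie side by side.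

The Wiberg bond orders (IAO basis, at B3LYP-D3(BJ)/def2-SVP) of the bonds that change, each at the reactant end of the path, at the transition state and at the product end: C7-O4 0.02, 0.39, 0.92; C7-O1 0.93, 0.19, 0.00; O4-C9 0.97, 0.61, 0.01; C9-O1 0.94, 1.34, 1.73.

C7 is the ring carbon with the methyl group, and O1 is the ring oxygen bound to it. In the calculation, among the bonds that form or break the one furthest along at the transition state is C7-O1, which breaks, at 80% of its change in bond order; the one least far along is O4-C9, which breaks, at 38%. O4 is the other ring oxygen, next to the methylene group, and C9 is the carbon with the hydroperoxy group.

A synchronicity of 1 would mean that the bonds that form or break (C7-O4, C7-O1 and O4-C9) have all gone through the same share of their change in bond order at the transition state; it is 0.75, and the bonds that only change their order are not counted in it.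

The IAO charges on the labelled atoms, at B3LYP-D3(BJ)/def2-SVP, in e, again at the reactant end of the path, the transition state and the product end: C7 0.09, 0.15, 0.08; O1 -0.42, -0.60, -0.46; C9 0.56, 0.54, 0.53; O4 -0.39, -0.39, -0.43.

O1 is drawn as a ring ether oxygen on the left and as the carbonyl oxygen of the peroxy acid on the right. The computed charges show that at the transition state O1 is more negative than at the reactant end of the path, by 0.18 e, and than at the product end, by 0.14 e.

Taken together, the labelled atoms bear more charge, whatever its sign, at the transition state than at either end of the path.

Added up over the changing bonds that end at one atom, the Wiberg orders at the reactant end of the path, at the transition state and at the product end come to: O1 (C7-O1 and C9-O1): 1.87, 1.53, 1.73, lowest at the transition state.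

Of every 100 labelled atoms, in the steps computed for this set as this one was, that have two or more changing bonds and are more negative at the transition state than at either end of the path, the sum of these bonds' orders is lowest at the transition state, by 0.10 or more against both ends, in 95, neither lowest nor highest by that much in 5, and highest in 0; O1 is one of the 95 with the lowest sum at the transition state.

The four reacting atoms C7, O1, C9 and O4 form a ring at the transition state, and passing through it costs a 74.2 kcal/mol barrier in electronic energy above the minimum at the reactant end of the path at ωB97M-V/def2-TZVP//B3LYP-D3(BJ)/def2-SVP in the gas phase.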